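Notes to self on this one. Start at the reactant end of the path, where nothing has begun to change and the molecule is still `C[Si](C)(C)[CH2:6][C:8](=O)[N:1]=[N+:5]=[N-:7]`. Walk along the chain: three methyl groups on silicon, then the methylene carbon C6, then the carbonyl carbon C8 with its oxygen, then the azide chain N1, N5, N7. So this is an acyl azide with a trimethylsilyl group on the carbon next to the carbonyl. As drawn, C8-N1 is a single bond, while N1-N5 and N5-N7 are double bonds. N5 carries a formal plus charge and N7 a formal minus charge.

The whole step as drawn is `C[Si](C)(C)[CH2:6][C:8](=O)[N:1]=[N+:5]=[N-:7]>>C[Si](C)(C)[CH2:6][N:1]=[C:8]=O.[N:5]#[N:7]`. On the right stand the isocyanate `C[Si](C)(C)CN=C=O` and dinitrogen `N#N`.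

The step drawn here, read from left to right, is a Curtius rearrangement.

Now the bond list, read off the two sides, with nothing said yet about timing. C6-C8 breaks: the methylene carbon leaves the carbonyl carbon. C6-N1 forms: that same carbon ends up on N1. N1-N5 breaks, and N5 and N7 leave as a separate molecule. That makes one bond formed and two broken. Two others change order: C8-N1 rises to a double bond, and N5-N7 rises to a triple bond. So C8 ends with double bonds to its oxygen and to N1, and the two products are drawn with no formal charges.

What sits on the reacting atoms? C6 bears the trimethylsilyl group and two hydrogens, and it keeps all three through the step as drawn. The silicon is bonded directly to C6, and the methyl groups stand two bonds away from it. C8 bears the carbonyl oxygen, which stays on it. N1 carries no group of its own: on the left its neighbours are C8 and N5, on the right C6 and C8. N5 and N7 carry nothing else either.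

The atom count is easy to check: the silicon and all the carbons stay in one molecule, and the three nitrogens split into one on the isocyanate and two in dinitrogen.

The question for the path: at the saddle point, how far have C6-N1, C6-C8 and N1-N5 come on their way from the left side to the right?

At B3LYP-D3(BJ)/def2-SVP in the gas phase: electronic energies, counted from the minimum at the reactant end of the path; a bond's progress is the share made of its change in Wiberg bond order between the path's two ends. The step has a barrier of 36.3 kcal/mol and a reaction energy of -40.9 kcal/mol. The saddle point in numbers: C6-N1 2.16 Å (bond order 0.19), C6-C8 1.57 Å (bond order 0.81) and N1-N5 1.81 Å (bond order 0.46). At the saddle point the three forming and breaking bonds have come 36% of their way on the mean; its class, 165 steps computed alike, has a median of 35%, with eight of ten from 33% to 36%: this step lies at the upper edge of that span, within a point of its end. Cut in two at their median reaction energy, -47.7 kcal/mol, these steps stand so: the more downhill half has its saddle points at a median of 35%, the other half at 35%: within a point of each other: in this class the two halves do not part; this step is of the less downhill half. Beside two other classes computed alike, from the most downhill on, each with its median reaction energy and the median of how far the bonds have come at its saddle points: this step's own class, 165 steps: -47.7 kcal/mol, 35%; 174 steps of the kind a 6 pi electrocyclic ring closure: -22.7 kcal/mol, 40%; 632 steps of the kind an electrocyclic ring opening of a cyclobutenone to a vinylketene: -1.5 kcal/mol, 59%. In this step's class the bonds have come within 2 points of the class's median in eight of ten or more of the steps: so much to allow for on a next step of the class. With the geometries unchanged, a better level, ωB97M-V/def2-TZVP, gives this step a barrier of 27.9 kcal/mol. For steps of this kind ωB97M-V/def2-TZVP puts the reaction energy about 8 kcal/mol lower than B3LYP-D3(BJ)/def2-SVP does, which would make it about -49 kcal/mol for this step. At ωB97M-V/def2-TZVP the median reaction energy for this step's class would be about -56 kcal/mol in place of -47.7 kcal/mol.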